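A methyl group and an isopropoxy group share one carbon in the reactant of `C/C(OC(C)C)=[C:3]1/[CH2:4][C:7](=O)[O:2]1>>CC(OC(C)C)=[C:3]=[O:2].O=[C:7]=[CH2:4]`, and a double bond joins that carbon to C3, a member of a four-membered ring. The step drawn here, read from left to right, is a [2+2] cycloreversion of a 4-alkylidene beta-lactone to two ketenes. The ring of the reactant runs through C3, C4, C7 and O2 in that sequence. C3 bears no hydrogen: its three neighbours are the exocyclic alkene carbon, the ring carbon C4 and the ring oxygen O2. C4 is a methylene group between C3 and C7. C7 is the carbonyl carbon of the lactone, with a double bond to an oxygen outside the ring and single bonds to C4 and O2. O2 links this carbonyl carbon to the alkene carbon C3, and it is therefore the ester oxygen of the ring and the oxygen on the alkene at once. The methyl and isopropoxy groups stand outside the ring, and none of their bonds changes. The two bonds that break are C4-C3 and C7-O2, which lie opposite each other in the ring. Each of the other two ring bonds, C4-C7 and O2-C3, rises to a double bond. In `CC(=[C:3]=[O:2])OC(C)C`, C3 now bears double bonds to O2 and to the carbon carrying the methyl and isopropoxy groups. In `[CH2:4]=[C:7]=O`, C7 bears double bonds to C4 and to its carbonyl oxygen, and C4 bears its two hydrogens. On geometries from B3LYP-D3(BJ)/def2-SVP throughout: electronic energies in the gas phase, with barriers from the reactant at its lowest located minimum. At M06-2X/def2-TZVP this step's barrier is 51.3 kcal/mol, at ωB97M-V/def2-TZVP 51.9 kcal/mol: a move by +0.6 kcal/mol. Eight of ten of the 55 steps of its class computed alike show a move between +0.1 kcal/mol and +1.0 kcal/mol, with a median of +0.5 kcal/mol: this step lies inside that span. The class's median move, +0.5 kcal/mol, is small: what counts on a next step of this class computed alike is the allowance: the barrier at M06-2X/def2-TZVP with the median added came within 0.5 kcal/mol of the barrier at ωB97M-V/def2-TZVP in eight of ten or more of these steps. For this step too the sum came within the allowance: 51.8 kcal/mol, 0.1 kcal/mol from its barrier at ωB97M-V/def2-TZVP; without the median added the miss is 0.6 kcal/mol; this step is itself among the 55 steps counted.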